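`Fc1ccc([C:4]#[N+:9][CH2-:3])cc1.C[C:7]#[C:2]c1ccoc1>>C[C:7]1=[C:2](c2ccoc2)[CH2:3][N:9]=[C:4]1c1ccc(F)cc1`

`[CH:4]#[N+:9][CH2-:3].C[C:7]#[C:2]c1ccoc1>>C[C:7]1=[C:2](c2ccoc2)[CH2:3][N:9]=[CH:4]1`

The two reactions shown share their class: either one, taken from left to right as drawn, is a 1,3-dipolar cycloaddition of a nitrile ylide to an alkyne.

Same in both reactions: the alkyne on the left-hand side, with a methyl group on C7 and a furan ring on C2. Beside it stands the nitrile ylide, a chain of three atoms: C4 triply bonded to N9, and N9 singly bonded to the methylene carbon C3, with a formal plus charge on N9 and a formal minus charge on C3. The right-hand side is one neutral molecule, a five-membered ring made of C2, C3, N9, C4 and C7, with N9 as its one nitrogen. Two bonds are new on the right: C4-C7 and C3-C2. The triple bond C7-C2 of the alkyne is a double bond in the ring, and the triple bond at N9 is a double bond to C4. Every pair of atoms bonded on the left is still bonded on the right; what is gone are the two formal charges. The one group that differs stands on C4, an atom that gains a new bond. The 4-fluorophenyl member has its 4-fluorophenyl ring there on both sides, joined directly through a ring carbon, and the hydrogen member has a hydrogen atom there on both sides. The fluorine of the 4-fluorophenyl member lies further off, para to that link.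

At neither level is a structure relaxed again: reactants and products stand as optimised at B3LYP-D3(BJ)/def2-SVP; one definition serves both members: right-hand side less left-hand side, taken between the separate, relaxed molecules of the two sides; only the level changes; the reaction energies stay electronic and in the gas phase; a difference of 1.0 kcal/mol or less is too close to call; above that, the lower reaction energy is the more negative or less positive one.

At B3LYP/def2-SVP, -80.0 kcal/mol is computed as the reaction energy of the 4-fluorophenyl member, -83.6 kcal/mol as that of the hydrogen member: a difference of 3.6 kcal/mol, and the hydrogen member lies lower.

For the reaction energy at B3LYP-D3(BJ)/def2-SVP the calculation returns -89.7 kcal/mol for the 4-fluorophenyl member and -91.0 kcal/mol for the hydrogen member: a difference of 1.3 kcal/mol, and the hydrogen member lies lower.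

The hydrogen member's reaction energy less the 4-fluorophenyl member's equals the energy of an exchange on paper, in which the hydrogen member's reaction runs forwards and the 4-fluorophenyl member's backwards.

Between B3LYP/def2-SVP and B3LYP-D3(BJ)/def2-SVP the shifts in reaction energy are -9.7 kcal/mol for the 4-fluorophenyl member, -7.4 kcal/mol for the hydrogen member; the difference was -3.6 kcal/mol and becomes -1.3 kcal/mol: a change of 2.3 kcal/mol.

The count for this class covers 175 pairs built from 187 reactions: the median shift of a reaction energy is 7.1 kcal/mol in size, the median change of a difference 0.9 kcal/mol; eight in ten differences change by 1.7 kcal/mol or less; ranking is possible at B3LYP/def2-SVP for 109 pairs: at B3LYP-D3(BJ)/def2-SVP the ranking comes out the same in 75, opposite in none, too close to call in 34; that count includes this pair.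

In the case of one more pair from this class, estimate the difference at B3LYP-D3(BJ)/def2-SVP by the one at B3LYP/def2-SVP; eight times out of ten the two lie within 1.7 kcal/mol; of the 109 ranked pairs the ranking survives in 75; single reaction energies are shifted at least twice as much, 7.1 kcal/mol against 0.9 kcal/mol in the median; what is measured is the change of level, not the error of either level.

For this pair the rule is off by 2.3 kcal/mol, a miss outside the 1.7 kcal/mol that covers eight pairs in ten; and the hydrogen member keeps the lower reaction energy from B3LYP/def2-SVP to B3LYP-D3(BJ)/def2-SVP.

How often such an estimate holds was counted on some computed cases of the class; for further cases it may hold less often.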